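`CO[c:5]1o[cH:3][cH:6][cH:8]1.COCC[CH:9]=[O:4]`

The ring in which the bonds change has six atoms: C5, C8, C6 and C3 of the furan ring, and C9 and O4 of the carbonyl group, in the reaction `CO[c:5]1o[cH:3][cH:6][cH:8]1.COCC[CH:9]=[O:4]>>COCC[C@@H:9]1[C@@:5]2(OC)O[C@H:3]([CH:6]=[CH:8]2)[O:4]1`. The methoxy group stands on C5, and the carbonyl carbon C9 carries the side chain with its ether oxygen. C5-C9 forms and C3-O4 forms. C9-O4 drops to a single bond, as do C5-C8 and C6-C3, and C8-C6 rises to a double bond. The ring oxygen stays bonded to C5 and C3.

As drawn, from left to right, this step is a hetero-Diels-Alder reaction of a diene with a heterodienophile. The transition state on this path is endo.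

How high is that transition state? One saddle point can carry several correct numbers: in what kind of energy is the barrier quoted, at what level of theory, in what medium, and how far apart do the numbers stand?

The level is ωB97M-V/def2-TZVP//B3LYP-D3(BJ)/def2-SVP in the gas phase, the energies are given in electronic energy and a barrier is counted from the separated molecules, unless something else is named. On that basis the calculation gives a 24.7 kcal/mol barrier in electronic energy above the separated molecules at ωB97M-V/def2-TZVP//B3LYP-D3(BJ)/def2-SVP in the gas phase.

Zero-point energy comes in next, and the step then has a 26.6 kcal/mol barrier in electronic energy with zero-point energy above the separated molecules at ωB97M-V/def2-TZVP//B3LYP-D3(BJ)/def2-SVP in the gas phase. At B3LYP-D3(BJ)/def2-SVP in the gas phase, electronic energy with zero-point energy in place of electronic energy raises the barrier, counted from the separated molecules, by 1.9 kcal/mol.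

The enthalpy of activation is the enthalpy of the saddle point minus the enthalpy of the starting molecules. For this step the figure is a 25.6 kcal/mol barrier in enthalpy above the separated molecules at ωB97M-V/def2-TZVP//B3LYP-D3(BJ)/def2-SVP in the gas phase. At B3LYP-D3(BJ)/def2-SVP in the gas phase, enthalpy in place of electronic energy moves the barrier, counted from the separated molecules, by 0.9 kcal/mol: the two values count as about the same.

Free energy is the next kind, and here the saddle point carries a 40.6 kcal/mol barrier in free energy (harmonic, 1 atm) above the separated molecules at ωB97M-V/def2-TZVP//B3LYP-D3(BJ)/def2-SVP in the gas phase. At B3LYP-D3(BJ)/def2-SVP in the gas phase, free energy (harmonic, 1 atm) in place of electronic energy raises the barrier, counted from the separated molecules, by 15.9 kcal/mol.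

The treatment of the low modes comes next, with a 41.1 kcal/mol barrier in free energy (low modes after Grimme, 1 atm) above the separated molecules at ωB97M-V/def2-TZVP//B3LYP-D3(BJ)/def2-SVP in the gas phase. At B3LYP-D3(BJ)/def2-SVP in the gas phase, free energy (low modes after Grimme, 1 atm) in place of electronic energy raises the barrier, counted from the separated molecules, by 16.4 kcal/mol.

The standard state is the remaining setting. In the harmonic treatment the step has a 38.7 kcal/mol barrier in free energy (harmonic, 1 M) above the separated molecules at ωB97M-V/def2-TZVP//B3LYP-D3(BJ)/def2-SVP in the gas phase. At B3LYP-D3(BJ)/def2-SVP in the gas phase, free energy (harmonic, 1 M) in place of electronic energy raises the barrier, counted from the separated molecules, by 14.0 kcal/mol. With the low modes treated as well, the figure is a 39.2 kcal/mol barrier in free energy (low modes after Grimme, 1 M) above the separated molecules at ωB97M-V/def2-TZVP//B3LYP-D3(BJ)/def2-SVP in the gas phase. At B3LYP-D3(BJ)/def2-SVP in the gas phase, free energy (low modes after Grimme, 1 M) in place of electronic energy raises the barrier, counted from the separated molecules, by 14.5 kcal/mol.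

Now keep the geometries and change the level of theory: the barrier in electronic energy above the separated molecules in the gas phase, always with the saddle point and the minima on both sides as optimised at B3LYP-D3(BJ)/def2-SVP, comes to 21.9 kcal/mol at B3LYP-D3(BJ)/def2-SVP, 23.8 kcal/mol at M06-2X/6-311+G(d,p), 21.2 kcal/mol at M06-2X/6-31G(d), 25.9 kcal/mol at M06-2X/def2-TZVP and 24.7 kcal/mol at ωB97M-V/def2-TZVP. Three of these values can be set one by one beside the value from the level of the geometries. With B3LYP-D3(BJ)/def2-SVP as the reference, M06-2X/6-31G(d)//B3LYP-D3(BJ)/def2-SVP moves the barrier, counted from the separated molecules, by no more than 0.7 kcal/mol, in electronic energy in the gas phase: the two values count as about the same. With B3LYP-D3(BJ)/def2-SVP as the reference, M06-2X/6-311+G(d,p)//B3LYP-D3(BJ)/def2-SVP gives a barrier, counted from the separated molecules, that is 1.9 kcal/mol higher, in electronic energy in the gas phase. With B3LYP-D3(BJ)/def2-SVP as the reference, M06-2X/def2-TZVP//B3LYP-D3(BJ)/def2-SVP gives a barrier, counted from the separated molecules, that is 4.0 kcal/mol higher, in electronic energy in the gas phase.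

Last comes the medium. At B3LYP-D3(BJ)/def2-SVP, in electronic energy, a conductor-like polarizable continuum model of toluene in place of the gas phase moves the barrier, counted from the separated molecules, by 0.9 kcal/mol: the two values count as about the same. At B3LYP-D3(BJ)/def2-SVP, in electronic energy, the SMD (solvation model based on density) continuum model of toluene in place of the gas phase raises the barrier, counted from the separated molecules, by 1.2 kcal/mol. At B3LYP-D3(BJ)/def2-SVP, in electronic energy, a conductor-like polarizable continuum model of acetonitrile in place of the gas phase raises the barrier, counted from the separated molecules, by 1.7 kcal/mol. At B3LYP-D3(BJ)/def2-SVP, in electronic energy, the SMD (solvation model based on density) continuum model of acetonitrile in place of the gas phase raises the barrier, counted from the separated molecules, by 1.6 kcal/mol.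

The path has a 10.3 kcal/mol reaction energy in electronic energy between the minima at the two ends of the path at B3LYP-D3(BJ)/def2-SVP in the gas phase. The step has a 3.9 kcal/mol reaction energy in electronic energy between the minima at the two ends of the path at ωB97M-V/def2-TZVP//B3LYP-D3(BJ)/def2-SVP in the gas phase.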